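The ring of atoms in which the bonds change has five members at the saddle point of `C[N-:7][N+:5]#[C:1]C(F)(F)F.CN(C)[CH:6]=[CH2:4]>>CN(C)[C@H:6]1[C:1](C(F)(F)F)=[N:5][N:7](C)[CH2:4]1`, and it runs through C1, N5, N7, C4 and C6. On the left of the arrow stand two neutral molecules. One holds a three-atom chain, N7, N5 and C1: N7 carries a methyl group and a formal negative charge, N5 carries a formal positive charge, and C1 carries the trifluoromethyl group and is drawn with a triple bond to N5. The other is an alkene with a dimethylamino group on C6 and a methylene end at C4. Two bonds form in this step, C1-C6 and N7-C4, and each joins an end of the chain to an end of the alkene. The pairing can be read off the product as drawn: the carbon end of the chain meets the alkene carbon that bears the amino group, and the nitrogen end meets the methylene. As drawn, C1-N5 drops to a double bond and C6-C4 drops to a single bond, while N7-N5 stands as a single line on both sides of the arrow. The formal charges on N7 and N5 are gone in the product, a five-membered ring with two adjacent nitrogens. N7 keeps its methyl group and has three single bonds, to that methyl, to N5 and to C4. The trifluoromethyl and dimethylamino groups stand on neighbouring ring carbons, C1 and C6. C6 has four different neighbours, and the product is drawn with one configuration at this centre. What the drawings leave open is the energy of the passage through the saddle point.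

Energies are electronic, at B3LYP-D3(BJ)/def2-SVP; the barrier is counted from the complex of the two partners; each number in a solvent rests on single points at the gas-phase geometries and is set against the gas phase; 0.5 kcal/mol or less counts as about the same. For this step the calculation finds a barrier of 9.0 kcal/mol in the gas phase. In the conductor-like model acetonitrile raises the barrier by 0.2 kcal/mol and toluene raises it by 0.1 kcal/mol: both count as about the same as in the gas phase. In SMD acetonitrile raises the barrier by 0.3 kcal/mol and toluene raises it by 0.1 kcal/mol: both count as about the same as in the gas phase. The conductor-like model and SMD lie within 0.5 kcal/mol of each other in the barrier, for each solvent. The charges are IAO charges. The labelled atoms are C1, the carbon bearing the trifluoromethyl group; N5, the central nitrogen of the chain; N7, the nitrogen bearing a methyl group; C6, the alkene carbon bearing the dimethylamino group; and C4, the methylene end; at them C1-C6 and N7-C4 form, C1-N5 drops to a double bond and C6-C4 drops to a single bond. Signs aside, the labelled atoms bear 0.27 e less charge at the transition state than at the reactant end of the path. Of every 100 steps computed alike whose labelled atoms bear over 0.10 e less charge, signs aside, at the transition state, acetonitrile in the conductor-like model lowers the barrier in 31, leaves it about the same in 36 and raises it in 33: this step is one of the 36 with about the same barrier; in SMD acetonitrile leaves this step's barrier about the same.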